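`C[C:6](N)=[CH2:9].[H]/N=[C:1](/C)[O:5]C`

On one side an amino group and a methyl group sit on C6, the inner carbon of a terminal alkene whose other end, C9, is a methylene; on the other side a methyl group, the methoxy oxygen O5 and an imine nitrogen carrying one hydrogen sit on C1: `C[C:6](N)=[CH2:9].[H]/N=[C:1](/C)[O:5]C>>[H]/N=[C:1](/C)[C:6](C)(N)[CH2:9][O:5]C`. The class of this step gathers steps that start from two molecules, drawn from a public data set and recomputed alike, in each of which, as here, a carbon-carbon bond forms, a carbon-oxygen bond forms, a carbon-oxygen bond breaks and a carbon-carbon double bond becomes a single bond. The sorting looks at the changing bonds and at which of them share an atom, at nothing beyond in the molecules; the members hold up to 10 non-hydrogen atoms. One molecule, `[CH2:9]=[C:6](C)N`, is an enamine, with the nitrogen of its amino group bonded directly to the alkene carbon C6. The other, `[H]/N=[C:1](/C)[O:5]C`, is a methyl imidate: C1 is double-bonded to nitrogen and single-bonded to O5, and O5 bears the methyl group of the methoxy unit. In this step C1-C6 forms and O5-C9 forms, while C1-O5 breaks and C6-C9 drops to a single bond. At the saddle point C1, C6, C9 and O5 make up a ring of four atoms. The product is `[H]/N=[C:1](/C)[C:6](C)(N)[CH2:9][O:5]C`. Its new bonds give C6 four non-hydrogen neighbours: the amino nitrogen, the methyl carbon, C1 and C9. C9 now bears the methoxy oxygen O5, and C1, with O5 gone, bears C6 in its place.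

Geometries from B3LYP-D3(BJ)/def2-SVP; on them electronic energies in the gas phase, barriers from the separated molecules. The barrier of this step: 75.5 kcal/mol at M06-2X/def2-TZVP; 73.8 kcal/mol at ωB97M-V/def2-TZVP; the move, -1.7 kcal/mol. The 179 steps of its class computed alike show -2.8 kcal/mol in the median for that change, eight of ten between -4.1 kcal/mol and -1.7 kcal/mol: this step lies at the upper edge of that span. For a next step computed alike expect the barrier at ωB97M-V/def2-TZVP within 1.3 kcal/mol of its barrier at M06-2X/def2-TZVP plus the class's median: it held in eight of ten or more of these steps. This step's own two misses: 1.7 kcal/mol with nothing added, 1.1 kcal/mol with the median added (72.7 kcal/mol against 73.8 kcal/mol); the second is within the allowance. This step belongs to the 179 steps counted.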